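How high is the barrier of the step `C[Si](C)(C)O[C:3]1=[C:1](C)[CH2:5][O:8][C:2](=O)[CH2:9]1>>C[Si](C)(C)O[C:3]([C:1](C)=[CH2:5])=[CH2:9].O=[C:2]=[O:8]`, and how far does that number differ from level to level?

Let us begin with the ring on the left, atom by atom. C3 carries the trimethylsilyloxy group and C1 carries the methyl group, and these two carbons share the double bond of the ring. Beside C1 stands the methylene carbon C5, which is bonded to the ring oxygen O8. Beside C3 stands the methylene carbon C9, which is bonded to the carbonyl carbon C2. O8 and C2 are bonded to each other, and that closes a six-membered ring.

Now set the two sides against each other. On the right, C2 and O8 stand in carbon dioxide, `O=[C:2]=[O:8]`, and the remaining four ring carbons form the open chain of `[CH2:5]=[C:1](C)[C:3](=[CH2:9])O[Si](C)(C)C`. C9-C2 breaks and C5-O8 breaks. C9-C3 rises to a double bond, and so does C1-C5. C3-C1 drops to a single bond. O8-C2 rises to a double bond.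

As drawn, from left to right, this step is a retro-hetero-Diels-Alder loss of carbon dioxide from a 3,6-dihydro-2-pyranone to a diene.

The saddle point and the minima on both sides were optimised at B3LYP-D3(BJ)/def2-SVP in the gas phase, and each other level here is a single point on those geometries. So two questions are open. What does each of the other levels do to the barrier? And how high is the barrier at each of them?

Energies are given in electronic energy at B3LYP-D3(BJ)/def2-SVP in the gas phase, unless something else is named, and a barrier is counted from the reactant at its lowest located minimum.

Begin with the level that shares the basis set of the geometry's own level: in electronic energy in the gas phase, the change from B3LYP-D3(BJ)/def2-SVP to B3LYP/def2-SVP//B3LYP-D3(BJ)/def2-SVP moves the barrier, counted from the reactant at its lowest located minimum, by 1.0 kcal/mol, which counts as about the same. Now another basis set comes in: in electronic energy in the gas phase, the change from B3LYP-D3(BJ)/def2-SVP to B3LYP/6-31G(d)//B3LYP-D3(BJ)/def2-SVP moves the barrier, counted from the reactant at its lowest located minimum, by 0.4 kcal/mol, which counts as about the same (this shift includes the effect of dropping the dispersion correction). Then we return to the first basis set with a different functional: in electronic energy in the gas phase, the change from B3LYP-D3(BJ)/def2-SVP to ωB97X-D/def2-SVP//B3LYP-D3(BJ)/def2-SVP raises the barrier, counted from the reactant at its lowest located minimum, by 6.8 kcal/mol. The final step takes a different functional and a different basis set: in electronic energy in the gas phase, the change from B3LYP-D3(BJ)/def2-SVP to ωB97M-V/def2-TZVP//B3LYP-D3(BJ)/def2-SVP raises the barrier, counted from the reactant at its lowest located minimum, by 5.7 kcal/mol.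

Now the barriers themselves, in the same order. The calculation starts from a barrier in electronic energy above the reactant at its lowest located minimum at B3LYP-D3(BJ)/def2-SVP in the gas phase that comes to 28.8 kcal/mol. Beside it stands a barrier in electronic energy above the reactant at its lowest located minimum at B3LYP/def2-SVP//B3LYP-D3(BJ)/def2-SVP in the gas phase that comes to 29.8 kcal/mol. Next comes a barrier in electronic energy above the reactant at its lowest located minimum at B3LYP/6-31G(d)//B3LYP-D3(BJ)/def2-SVP in the gas phase that comes to 29.2 kcal/mol. The fourth entry is a barrier in electronic energy above the reactant at its lowest located minimum at ωB97X-D/def2-SVP//B3LYP-D3(BJ)/def2-SVP in the gas phase that comes to 35.6 kcal/mol. The fifth is a barrier in electronic energy above the reactant at its lowest located minimum at ωB97M-V/def2-TZVP//B3LYP-D3(BJ)/def2-SVP in the gas phase that comes to 34.5 kcal/mol.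

What about the two ends of the path, the ring on one side and the chain with carbon dioxide on the other? The step has a reaction energy in electronic energy between the separate, relaxed molecules of the two sides at B3LYP-D3(BJ)/def2-SVP in the gas phase that comes to 3.0 kcal/mol. The next entry is a reaction energy in electronic energy between the separate, relaxed molecules of the two sides at B3LYP/def2-SVP//B3LYP-D3(BJ)/def2-SVP in the gas phase that comes to -1.1 kcal/mol. Then we find a reaction energy in electronic energy between the separate, relaxed molecules of the two sides at B3LYP/6-31G(d)//B3LYP-D3(BJ)/def2-SVP in the gas phase that comes to -0.3 kcal/mol. After that stands a reaction energy in electronic energy between the separate, relaxed molecules of the two sides at ωB97X-D/def2-SVP//B3LYP-D3(BJ)/def2-SVP in the gas phase that comes to 6.7 kcal/mol. The fifth entry is a reaction energy in electronic energy between the separate, relaxed molecules of the two sides at ωB97M-V/def2-TZVP//B3LYP-D3(BJ)/def2-SVP in the gas phase that comes to 1.5 kcal/mol.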